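`CC(C)(C)[C@@H:7]([CH:1]=[CH2:5])[O:3][C:9]#[N:6]`

The bonds of this step change within a ring of six atoms: C5, C1, C7, O3, C9 and N6. In the reactant `CC(C)(C)[C@@H:7]([CH:1]=[CH2:5])[O:3][C:9]#[N:6]`, C7 bears the tert-butyl group, the vinyl group made of C1 and C5, and the oxygen O3 of the cyanate group. In the product `CC(C)(C)/[CH:7]=[CH:1]\[CH2:5][N:6]=[C:9]=[O:3]`, nitrogen is attached at the other terminus of the three-carbon unit. N6-C5 forms, and O3-C7 breaks. C7-C1 rises to a double bond, while C1-C5 drops to a single bond. Within the heteroatom unit, C9-O3 rises to a double bond, and N6-C9 drops from triple to double as drawn.

How high does the saddle point of this reorganisation lie? And by how many different numbers can that one height be quoted? A convention has to be fixed at the outset: energies are given in electronic energy at ωB97M-V/def2-TZVP//B3LYP-D3(BJ)/def2-SVP in the gas phase, unless something else is named, and a barrier is counted from the reactant at its lowest located minimum. Under that convention the calculation yields a 22.8 kcal/mol barrier in electronic energy above the reactant at its lowest located minimum at ωB97M-V/def2-TZVP//B3LYP-D3(BJ)/def2-SVP in the gas phase.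

The kind of energy is varied next. With vibrational zero-point terms included, the same saddle point shows a 22.2 kcal/mol barrier in electronic energy with zero-point energy above the reactant at its lowest located minimum at ωB97M-V/def2-TZVP//B3LYP-D3(BJ)/def2-SVP in the gas phase. The thermal correction then leads to a 21.7 kcal/mol barrier in enthalpy above the reactant at its lowest located minimum at ωB97M-V/def2-TZVP//B3LYP-D3(BJ)/def2-SVP in the gas phase. Including the entropy term, the computed value is a 23.5 kcal/mol barrier in free energy (harmonic, 1 atm) above the reactant at its lowest located minimum at ωB97M-V/def2-TZVP//B3LYP-D3(BJ)/def2-SVP in the gas phase. Treating the low-frequency vibrations differently gives a 23.0 kcal/mol barrier in free energy (low modes after Grimme, 1 atm) above the reactant at its lowest located minimum at ωB97M-V/def2-TZVP//B3LYP-D3(BJ)/def2-SVP in the gas phase. The standard state of a free energy for a dissolved species is a fixed reference concentration of each solute, in place of the fixed reference pressure used for a gas. With that reference state, the result is a 23.0 kcal/mol barrier in free energy (low modes after Grimme, 1 M) above the reactant at its lowest located minimum at ωB97M-V/def2-TZVP//B3LYP-D3(BJ)/def2-SVP in the gas phase.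

What do other levels of theory return for identical geometries? Here on the geometries optimised at B3LYP-D3(BJ)/def2-SVP, the saddle point's and those of the minima on both sides, the barrier in electronic energy above the reactant at its lowest located minimum in the gas phase comes to 17.6 kcal/mol at B3LYP-D3(BJ)/def2-SVP, 24.9 kcal/mol at M06-2X/6-311+G(d,p), 21.8 kcal/mol at ωB97X-D/6-311+G(d,p), 22.2 kcal/mol at ωB97X-D/def2-TZVP and 22.8 kcal/mol at ωB97M-V/def2-TZVP. Taking the differences one at a time, set against B3LYP-D3(BJ)/def2-SVP, ωB97X-D/6-311+G(d,p)//B3LYP-D3(BJ)/def2-SVP raises the barrier, counted from the reactant at its lowest located minimum, by 4.2 kcal/mol, both in electronic energy in the gas phase. With the other basis set, set against B3LYP-D3(BJ)/def2-SVP, ωB97X-D/def2-TZVP//B3LYP-D3(BJ)/def2-SVP raises the barrier, counted from the reactant at its lowest located minimum, by 4.7 kcal/mol, both in electronic energy in the gas phase. For the remaining functional, set against B3LYP-D3(BJ)/def2-SVP, M06-2X/6-311+G(d,p)//B3LYP-D3(BJ)/def2-SVP raises the barrier, counted from the reactant at its lowest located minimum, by 7.3 kcal/mol, both in electronic energy in the gas phase.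

The medium is the final variable for which values are available. For toluene, going from the gas phase to a conductor-like polarizable continuum model of toluene at B3LYP-D3(BJ)/def2-SVP, in electronic energy, moves the barrier, counted from the reactant at its lowest located minimum, by 0.6 kcal/mol, which counts as about the same, whereas going from the gas phase to the SMD (solvation model based on density) continuum model of toluene at B3LYP-D3(BJ)/def2-SVP, in electronic energy, lowers the barrier, counted from the reactant at its lowest located minimum, by 1.4 kcal/mol. For acetonitrile, going from the gas phase to a conductor-like polarizable continuum model of acetonitrile at B3LYP-D3(BJ)/def2-SVP, in electronic energy, lowers the barrier, counted from the reactant at its lowest located minimum, by 1.3 kcal/mol, and going from the gas phase to the SMD (solvation model based on density) continuum model of acetonitrile at B3LYP-D3(BJ)/def2-SVP, in electronic energy, lowers the barrier, counted from the reactant at its lowest located minimum, by 2.3 kcal/mol.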